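In the reactant `C1COC([C@H:7]([CH:4]=[CH2:3])[O:2][C:6]#[N:5])O1`, C7 bears four different things: a hydrogen, the vinyl group made of C4 and C3, the oxygen O2 of a cyanate group, and the acetal carbon of a five-membered dioxolane ring. O2 is bonded to C6, and C6 carries a triple bond to the terminal nitrogen N5. C3 is an unsubstituted methylene end.

In the product `C1COC(/[CH:7]=[CH:4]\[CH2:3][N:5]=[C:6]=[O:2])O1`, the nitrogen sits on C3 and the oxygen has left C7. N5-C3 forms and O2-C7 breaks. C7-C4 and O2-C6 rise to double bonds, C4-C3 drops to a single bond, and C6-N5 drops from a triple to a double bond. The cyanate group has become an isocyanate group. The reacting atoms C7, C4, C3, N5, C6 and O2 form a ring of six atoms at the transition state.

What would one expect from these structures alone? The forecaster reasoned that the isocyanate should be much more stable than the cyanate. A step with so much driving force should, it reasoned, have an early transition state. The forecaster thought, probably mistakenly since an acetal joined through its carbon withdraws electrons inductively, that the dioxolane group on C7 would support partial positive character there once the oxygen starts to leave. It reasoned that the cyanate oxygen should be a good leaving group because its negative charge would spread over the cyanate fragment. Both effects were expected to let O2-C7 stretch ahead of the making of N5-C3. The forecaster still pictured a single event with no intermediate. The barrier was expected to lie below the values usual for sigmatropic shifts because of the six-membered array and the driving force.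

Now to the computed path. On the conventions, barriers are counted from the minimum at the reactant end of the path; unless something else is named they are given in electronic energy, in the gas phase, at B3LYP-D3(BJ)/def2-SVP. As for the measures of bonding, the bond orders are of Wiberg's kind, in the IAO basis and the charges are IAO charges.

Where do the two sigma bonds stand on the way up? Looking at the carbon-oxygen and nitrogen-carbon distances, at 24% of the stretch of the path in which the bonds change the electronic energy at B3LYP-D3(BJ)/def2-SVP in the gas phase is 13.7 kcal/mol above the minimum at the reactant end of the path, with N5-C3 at 2.55 Å (bond order 0.11), O2-C7 at 1.89 Å (0.47).

How high is the top? The calculation gives a barrier in electronic energy above the minimum at the reactant end of the path at B3LYP-D3(BJ)/def2-SVP in the gas phase that comes to 14.8 kcal/mol. A second level on the same geometries has a barrier in electronic energy above the minimum at the reactant end of the path at ωB97M-V/def2-TZVP//B3LYP-D3(BJ)/def2-SVP in the gas phase that comes to 19.7 kcal/mol. On the height: the blind forecast of 23.0 kcal/mol for the barrier in electronic energy above the minimum at the reactant end of the path at B3LYP-D3(BJ)/def2-SVP in the gas phase was 8.2 kcal/mol too high.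

Where on the path is the top? The transition state comes at 36% of the stretch of the path in which the bonds change. The blind forecast that the transition state would be early does not hold: judged by how far the bond changes have come, the transition state is central.

What is left to do beyond the top? The same two distances are the ones to watch, and at 76% of the stretch of the path in which the bonds change the electronic energy at B3LYP-D3(BJ)/def2-SVP in the gas phase is 1.1 kcal/mol above the minimum at the reactant end of the path, with N5-C3 at 1.84 Å (bond order 0.64), O2-C7 at 2.47 Å (0.05).

Which of the two bonds moves first? O2-C7 reaches half of its change at 28% of the stretch of the path in which the bonds change, whereas N5-C3 reaches half of its change at 64% of that stretch. As to the sequence, the blind forecast that O2-C7 would change before N5-C3 along the path holds: along the path N5-C3 lags behind O2-C7.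

Is there any pause on the way? Regarding the shape of the path, the forecast that the path would run in one stage holds: the path runs in one stage.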